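What could the forecaster know? It could see the structures and the list of changing bonds, and it could see no number of the calculation. The step as drawn is `C1[C@@H:9]([C@@H:5]([O:7][C:3](=[O:8])C)[C@H](O)[C@H]1O)n1c2c(nn1)c(N[C@@H]1C[C@H]1c1ccc(F)c(F)c1)nc(Cl)n2>>[OH:8][C:3](C)=[O:7].[CH:5]1=[C:9](C[C@H](O)[C@H]1O)n1nnc2c1nc(nc2N[C@@H]1C[C@H]1c1cc(F)c(cc1)F)Cl`.

In kind, the step is a loss of acetic acid from an acetate.

The ring is made of five carbons. In the reactant C5 carries the acetate through O7, and its ring neighbour C9 carries H9 and a nitrogen of the fused heterocycle. As drawn, O8-H9 forms while O7-C5 and C9-H9 break. C3-O8 becomes a single bond, C3-O7 rises to a double bond, and C5-C9 rises to a double bond. Three things have to be known: how high the barrier stands, how long O7-C5 is at the saddle point, and how long O8-H9 is there.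

The forecaster expected the carboxylate to depart ahead of the proton transfer. It reasoned that this would leave C5 with partial cationic character. The forecaster argued that the neighbouring hydroxyl-bearing carbon and the heterocycle would disfavour that charge. The heterocycle was thought to make H9 more acidic and to conjugate with the developing alkene. The forecaster concluded that these effects would largely cancel, and that the barrier would sit close to that of a simple secondary acetate. The forecaster expected O7-C5 to be strongly stretched because of early ionic cleavage. The forecaster expected the proton on O8-H9 to be roughly shared and leaning toward oxygen because of the acidified C9.

How high, then, is the barrier?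

OrbMol v2 (a neural network potential) provided both geometries and energies. The potential imitates ωB97M-V in def2-TZVPD. Electronic energies were corrected by a small network trained on similar steps at the potential's target DFT level.

The scale is gas-phase electronic energy, from the path's first minimum.

The step comes out with a 51.7 kcal/mol barrier. The blind guess of 45.0 kcal/mol for the barrier ended up 6.7 kcal/mol too low. One starting conformer underlies the barrier.

What does the whole step cost? The calculation assigns it a reaction energy that comes to 7.9 kcal/mol from start to end of the path, where the products lie together as one complex.

Next comes the saddle point itself, bond by bond. The Wiberg bond orders stem from GFN2-xTB.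

For the carbon-oxygen bond at C5, the optimised structures have O7-C5 of length 1.43 Å at the path's reactant end and O7-C5 measuring 1.85 Å in the transition structure. The forecast of 2.15 Å for O7-C5 lay 0.30 Å too long. The same bond carries a bond order of 0.44 for O7-C5.

What of H9 on its carbon? The computed structures have C9-H9 at 1.09 Å at the start of the path and C9-H9 measuring 1.50 Å in the transition state. The saddle point assigns that bond a bond order of 0.30 for C9-H9. By bond order C9-H9 is further broken than O7-C5, so the guess that the carboxylate would depart ahead of the proton transfer did not hold.

How do the acetate carbon and the ring bond stand? The answer lies in a bond order of 1.40 for C3-O8, a bond order of 1.46 for C3-O7 and a bond order of 1.30 for C5-C9.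

That leaves the bond to H9 on oxygen, which carries a bond order of 0.53 for O8-H9. In the product the calculation gives an O8-H9 separation of 0.98 Å at the path's end, and the saddle point has O8-H9 at 1.14 Å at the transition state. The guess of 1.25 Å for O8-H9 lay 0.11 Å too long. Zero-point energy is missing from the electronic energies, and a hydrogen moves in this step. Not drawn is a hydrogen bond at the end, from the former H9 to a ring nitrogen.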